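What can be read from the drawings before any energy is known? In `[CH:3]#[N+:7][O-:9]` the carbon C3 bears only a hydrogen, N7 carries the formal positive charge and O9 the negative one. In `CC(=O)/[CH:1]=[CH:8]/N(C)C` C1 sits next to the acetyl group and C8 bears the dimethylamino group. The product `CC(=O)[C@@H:1]1[CH:3]=[N:7][O:9][C@H:8]1N(C)C` holds a ring of five atoms as drawn. C3-C1 forms and O9-C8 forms, while C1-C8 drops to a single bond and C3-N7 drops to a double bond.

How high should the climb be? The forecaster reasoned that the amino group pushes electron density through the double bond toward the acetyl group. It reasoned that this should leave one alkene carbon nucleophilic and its neighbour electrophilic, and that the ends of the dipole should be complementary to them. The forecaster expected a narrow frontier-orbital gap and next to no resistance from a dipole carbon bearing only hydrogen, so it expected a barrier below that of a plain alkene. For the reaction energy, the forecaster argued that trading pi bonds for sigma bonds should release much energy, but that the loss of the extended conjugation should offset part of it.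

A number means nothing until its convention is fixed: the level is ωB97M-V/def2-TZVP//B3LYP-D3(BJ)/def2-SVP in the gas phase and the energies are given in electronic energy, unless something else is named; a barrier is counted from the separated molecules. With that settled, the calculation gives a barrier in electronic energy above the separated molecules at ωB97M-V/def2-TZVP//B3LYP-D3(BJ)/def2-SVP in the gas phase that comes to 12.5 kcal/mol. On the height of the saddle point, the blind forecast of 9.0 kcal/mol for the barrier in electronic energy above the separated molecules at ωB97M-V/def2-TZVP//B3LYP-D3(BJ)/def2-SVP in the gas phase lies 3.5 kcal/mol under the calculated value. The other side of the step shows a reaction energy of -40.9 kcal/mol in electronic energy between the separate, relaxed molecules of the two sides at ωB97M-V/def2-TZVP//B3LYP-D3(BJ)/def2-SVP in the gas phase. The blind forecast of -38.0 kcal/mol for the reaction energy in electronic energy between the separate, relaxed molecules of the two sides at ωB97M-V/def2-TZVP//B3LYP-D3(BJ)/def2-SVP in the gas phase lies 2.9 kcal/mol over the calculated value.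

Which kind of energy is meant? With the vibrations at rest included, going from electronic energy to electronic energy with zero-point energy at B3LYP-D3(BJ)/def2-SVP in the gas phase raises the barrier, counted from the separated molecules, by 1.2 kcal/mol. The enthalpy of activation is the difference in heat content, thermal energy included, between the transition state and the chosen starting point. For that step, going from electronic energy to enthalpy at B3LYP-D3(BJ)/def2-SVP in the gas phase moves the barrier, counted from the separated molecules, by 0.3 kcal/mol, which counts as about the same. The free energy comes next, and the computed result is a barrier in free energy (harmonic, 1 atm) above the separated molecules at ωB97M-V/def2-TZVP//B3LYP-D3(BJ)/def2-SVP in the gas phase that comes to 24.8 kcal/mol. How are the low modes treated? With the other treatment one obtains a barrier in free energy (low modes after Grimme, 1 atm) above the separated molecules at ωB97M-V/def2-TZVP//B3LYP-D3(BJ)/def2-SVP in the gas phase that comes to 25.1 kcal/mol. And which standard state? The change of state leaves a barrier in free energy (harmonic, 1 M) above the separated molecules at ωB97M-V/def2-TZVP//B3LYP-D3(BJ)/def2-SVP in the gas phase that comes to 22.9 kcal/mol.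

From where is the count made? The two partners can form a complex, and from it the optimised structures yield a barrier in electronic energy above the complex of the two partners at ωB97M-V/def2-TZVP//B3LYP-D3(BJ)/def2-SVP in the gas phase that comes to 21.3 kcal/mol. In free energy the same zero has a barrier in free energy (harmonic, 1 atm) above the complex of the two partners at ωB97M-V/def2-TZVP//B3LYP-D3(BJ)/def2-SVP in the gas phase that comes to 23.3 kcal/mol. How far apart do the two zeros lie at the level of the geometry? There, counted from the complex of the two partners the barrier in electronic energy at B3LYP-D3(BJ)/def2-SVP in the gas phase is 12.2 kcal/mol higher than counted from the separated molecules. Keep basis-set superposition in mind: with a double-zeta basis, partners that sit close use each other's basis functions, so the complex and the saddle point both come out a few kcal/mol too low relative to the separated molecules.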